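Three structures stand on each side of the arrow, and nothing should be assumed beyond what they show: `C(/C=C\C)=C\[C@@H]1O[C@]2(O)[C@@H](CC)C(O[C@@H]2[C@@H](C1(C)C)[OH:2])=O.[C:5](=O)([n+:4]1ccc(cc1)N1CCCC1)C(C)C.CC(C(=O)[O-:9])C>>O=[C:5]([O:2][C@H]1[C@@H]2[C@](O[C@@H](/C=C/C=C\C)C1(C)C)([C@@H](CC)C(=O)O2)O)C(C)C.CC(C([OH:9])=O)C.C1N(c2cc[n:4]cc2)CCC1`

In kind, the step is an acyl transfer from an acyl pyridinium ion to an alcohol, with a carboxylate taking the proton.

Begin with what can be read off. In the substrate, the hydroxyl oxygen O2 carries H2. In the isobutyryl pyrrolidinopyridinium, the carbonyl carbon C5 is bonded to the ring nitrogen N4, and the ion bears a formal positive charge. The isobutyrate bears a formal negative charge, with O9 as one of its oxygens. On the right, O2 is bonded to C5, the former H2 sits on O9, and N4 belongs to a neutral pyridine. O2-C5 and H2-O9 form; C5-N4 and O2-H2 break.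

What has to be known? How high does the barrier lie, and how long are the two breaking bonds at the saddle point? The forecaster was shown the drawings, the changing bonds, the method and the questions, but no number.

The forecaster pictured a single transition state with a tetrahedral-like carbon at C5. It reasoned that the hindered secondary hydroxyl group and the branched isobutyryl group would both make the approach to C5 harder. The forecaster expected reorganising the ion pairing to add to the barrier. Against this, the forecaster judged the acyl pyridinium a very good electrophile and the pyridine a good leaving group. From this balance the forecaster inferred a figure for the barrier. The forecaster argued that the alcohol would become a competent nucleophile only with alkoxide character, so the proton should be substantially shifted toward the carboxylate. O2-H2 should then be stretched close to a shared proton. The forecaster expected C5-N4 to lengthen with C5 turning tetrahedral and the pyridine beginning to depart.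

Now the test, and the terms of it need stating. The origin of both energies and geometries is a neural network potential named OrbMol v2. The potential mimics ωB97M-V with def2-TZVPD. A small network taught on like steps at the potential's target DFT level corrected the electronic energies. Gas-phase electronic energy is meant, measured from the starting minimum; in that minimum the molecules lie together as a single complex.

How high, then, is the climb? The calculation gives a barrier that comes to 6.6 kcal/mol. The blind guess of 11.0 kcal/mol for the barrier lay 4.4 kcal/mol too high. The start is one located arrangement of the partners, in one conformer, which need not be the lowest.

What does the whole step release? The computed balance is an energy change of -18.6 kcal/mol from the first minimum to the last, where the products lie together as one complex.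

An energy alone describes no geometry, so the bonds must be asked one at a time. Wiberg bond orders were computed with GFN2-xTB.

Start with the bond to the pyridine nitrogen. The optimised structures give a C5-N4 length of 1.48 Å at the start of the path, against C5-N4 measuring 1.51 Å at the transition state. The guess of 1.90 Å for C5-N4 was 0.39 Å too long. A second measure of that bond is a bond order of 0.85 for C5-N4.

How close is the acyl carbon to the alcohol oxygen? The saddle point holds O2-C5 measuring 2.13 Å in the transition structure and a bond order of 0.24 for O2-C5. For comparison, the ester in the product has O2-C5 at 1.37 Å in the path's last minimum.

And the proton's new partner? The saddle point holds H2-O9 measuring 1.10 Å at the saddle and a bond order of 0.57 for H2-O9. The acid in the product has H2-O9 at 0.98 Å at the path's end.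

One bond remains, the hydroxyl bond itself. The saddle point has a bond order of 0.24 for O2-H2. Its lengths are O2-H2 measuring 1.00 Å at the reactant end of the path, against O2-H2 measuring 1.34 Å in the transition state. The guess of 1.20 Å for O2-H2 proved 0.14 Å too short. Zero-point energy is left out of the electronic energies, while a hydrogen moves in this step. At the end of this path the pyridine has left the carbon; a shallow tetrahedral adduct on the way is not ruled out at the reference level.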